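`C[SiH2:7][CH2:9]/[CH:5]=[CH:2]/Oc1ccccc1`

Start with what sits on each reacting atom. Si7 carries a methyl group and two hydrogens, and its fourth bond goes to C9, a methylene carbon. C9 is joined to C5, which bears one hydrogen and is double-bonded to C2. C2 bears one hydrogen and the phenoxy group through oxygen, and the drawing puts C9 and that oxygen trans across the double bond. So silicon sits at one end of a three-carbon chain and the phenoxy group at the other. The reaction as drawn is `C[SiH2:7][CH2:9]/[CH:5]=[CH:2]/Oc1ccccc1>>C[SiH2:7][C@H:2](Oc1ccccc1)[CH:5]=[CH2:9]`.

As drawn, from left to right, this step is a 1,3-silyl shift of an allylsilane.

Reading the two sides against each other, Si7-C2 forms and Si7-C9 breaks. The drawn double bond changes place as well: C5-C2 drops to a single bond and C9-C5 rises to a double bond. On the product side C2 holds silicon, oxygen, hydrogen and C5, four different groups, and the drawing gives it a defined configuration. C9 has become the terminal methylene of a vinyl group. The phenoxy ring and the methyl group on Si7 are drawn alike on both sides.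

Si7 has to leave C9 and reach C2, and the drawing says nothing on the cost. Unless something else is named, an energy here is an electronic energy at B3LYP-D3(BJ)/def2-SVP in the gas phase, and a barrier is counted from the minimum at the reactant end of the path. Bond orders are Wiberg bond orders in the IAO basis.

Si7 has two carbons to watch, C9 and C2. How long are Si7-C9 and Si7-C2 at a point on the climb, and what does that point cost? 25% into the stretch of the path in which the bonds change, the electronic energy at B3LYP-D3(BJ)/def2-SVP in the gas phase stands at 42.8 kcal/mol above the minimum at the reactant end of the path; Si7-C2 is 2.58 Å long (bond order 0.06), Si7-C9 is 2.07 Å long (0.65).

How high is the barrier for carrying Si7 across to C2? The calculation gives a barrier of 56.1 kcal/mol in electronic energy above the minimum at the reactant end of the path at B3LYP-D3(BJ)/def2-SVP in the gas phase. Right beside it stands a barrier of 53.7 kcal/mol in electronic energy above the minimum at the reactant end of the path at ωB97M-V/def2-TZVP//B3LYP-D3(BJ)/def2-SVP in the gas phase.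

Where along the path does the transition state lie? The transition state lies at 54% of the stretch of the path in which the bonds change. And how far have the bonds on Si7 gone in their change at that point? The two forming and breaking bonds have made 52% of their change in bond order at the transition state, on average: by that measure (under 40% early, over 60% late) it is central; where it lies on the way, in per cent of the stretch, is another measure. The path has a single stage.

Past the transition state, look again at Si7-C2 and Si7-C9. 97% into the stretch of the path in which the bonds change, the electronic energy at B3LYP-D3(BJ)/def2-SVP in the gas phase stands at 31.7 kcal/mol above the minimum at the reactant end of the path; Si7-C2 is 2.00 Å long (bond order 0.76), Si7-C9 is 2.77 Å long (0.04). The point at 97% of that stretch is not the path's end: its energy stands 25.4 kcal/mol above the minimum at the product end of the path. The whole step comes with a reaction energy of 6.3 kcal/mol in electronic energy between the minima at the two ends of the path at B3LYP-D3(BJ)/def2-SVP in the gas phase.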